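I begin with what is drawn: `COC(=O)[CH:9]=[N+:4]=[N-:3].Fc1cccc(C[C:1]#[CH:7])c1>>COC(=O)[C@H:9]1[N:4]=[N:3][C:1](Cc2cccc(F)c2)=[CH:7]1`. The ester group sits on C9, together with one hydrogen. C9 is bonded to N4, and N4 to N3. C7 is the terminal alkyne carbon and carries a hydrogen. C1 is the internal alkyne carbon and carries a methylene group. That methylene carries the aryl ring. Two bonds form: C9-C7 and N3-C1. C9-N4 drops to a single bond, and C1-C7 drops from a triple to a double bond. The two new bonds tie the chain into a ring of five atoms, and I keep that ring in mind.

Now the one change. The alkyne above is `[CH:7]#[C:1]Cc1cccc(F)c1`. The other member uses `[CH:7]#[C:1]Cc1c(F)c(F)c(F)c(F)c1F`, with the same diazo partner, `COC(=O)C=[N+]=[N-]`. One fluorine on the ring becomes five. The changed ring stands on no atom that gains a bond, but on a neighbour of one. The methylene lies between it and C1. I place the change itself, the added fluorines, further off.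

What should that do? The forecaster reasoned that the methylene would insulate the alkyne from direct conjugation with the ring. It thought the fluorines would act mainly by an inductive pull along the bonds. The forecaster expected five fluorines to draw electron density away from the alkyne. It reasoned that N3 would then attack a less electron-rich C1, and that this would slow the addition slightly. The pentafluorophenyl member was therefore expected to have the higher barrier. The forecaster expected the spacer to limit the gap between the two barriers.

Unless something else is named, an energy here is an electronic energy at ωB97M-V/def2-TZVP on geometries from B3LYP-D3(BJ)/def2-SVP in the gas phase and a barrier is counted from the complex of the two partners. The blind forecast that the 3-fluorophenyl member would have the lower barrier holds: the barrier in electronic energy above the complex of the two partners at ωB97M-V/def2-TZVP//B3LYP-D3(BJ)/def2-SVP in the gas phase for the 3-fluorophenyl member, 23.7 kcal/mol, is lower than that for the pentafluorophenyl member, 25.3 kcal/mol. On the size of the gap, the blind forecast of 1.2 kcal/mol for the gap by which the 3-fluorophenyl member would lie below the other, both barriers taken in electronic energy above the complex of the two partners at ωB97M-V/def2-TZVP//B3LYP-D3(BJ)/def2-SVP in the gas phase, came out 0.4 kcal/mol too small, which counts as a hit. In the calculation, the barrier in electronic energy above the complex of the two partners at ωB97M-V/def2-TZVP//B3LYP-D3(BJ)/def2-SVP in the gas phase of the 3-fluorophenyl member lies 1.6 kcal/mol below that of the pentafluorophenyl member.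

Next I look inside each transition state. The methylene stands on C1. The bond to ask about is N3-C1, then C9-C7. Charges are IAO charges and bond orders are Wiberg bond orders in the IAO basis, at B3LYP-D3(BJ)/def2-SVP. The two members are about the same in the share of its change in bond order that C9-C7 has made, the share of its change in bond order that N3-C1 has made, the charge on C9, the charge on N3, the charge on C7 and the charge on C1, all at the transition state. I also want the position of the saddle point on the path: the transition state is early in both members.

Now the end of the path, with the ring closed: the reaction energy in electronic energy between the minima at the two ends of the path at ωB97M-V/def2-TZVP//B3LYP-D3(BJ)/def2-SVP in the gas phase for the pentafluorophenyl member, -41.9 kcal/mol, is higher than that for the 3-fluorophenyl member, -43.4 kcal/mol.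

One more pair of barriers remains, on the geometries alone. The 3-fluorophenyl member has a 21.2 kcal/mol barrier in electronic energy above the complex of the two partners at B3LYP-D3(BJ)/def2-SVP in the gas phase for the 3-fluorophenyl member. The pentafluorophenyl member has a 23.2 kcal/mol barrier in electronic energy above the complex of the two partners at B3LYP-D3(BJ)/def2-SVP in the gas phase for the pentafluorophenyl member.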